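At the reactant end of the path, before any bond has started to change, there are two separate molecules, and the reaction is drawn as `O=[C:5]=[CH:6]Cl.CC(C)(C)C[CH:3]=[O:1]>>CC(C)(C)C[C@H:3]1[C@@H:6](Cl)[C:5](=O)[O:1]1`. The step drawn here, read from left to right, is a [2+2] cycloaddition of a ketene with a carbonyl compound to a beta-lactone.

Look at the ketene partner, `O=[C:5]=[CH:6]Cl`, which is chloroketene. C5 is the central carbon of the ketene: it holds a double bond to its own oxygen, which carries no label, and a double bond to C6. C6 is the end carbon, and it carries one chlorine and one hydrogen. The chlorine therefore stands directly on a reacting atom.

The other partner, `CC(C)(C)C[CH:3]=[O:1]`, is an aliphatic aldehyde. C3 is its carbonyl carbon and O1 is its carbonyl oxygen. C3 carries one hydrogen and a methylene group, and that methylene group carries a tert-butyl group. So the tert-butyl group stands one carbon away from C3, next to the reacting atom and not on it. O1 carries nothing beyond its bond to C3.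

Four atoms take part, then: C5 and C6 from the ketene, C3 and O1 from the aldehyde. Two bonds form in this step. C6-C3 is a new bond, joining the chlorine-bearing carbon of the ketene to the carbonyl carbon of the aldehyde. C5-O1 is a new bond as well, joining the central ketene carbon to the aldehyde oxygen. C6-C5 drops to a single bond, and C3-O1 drops to a single bond. The oxygen on C5 stays where it is and becomes the carbonyl oxygen of the lactone.

The drawn product holds a four-membered ring. In `CC(C)(C)C[C@H:3]1[C@@H:6](Cl)[C:5](=O)[O:1]1`, walking round that ring from O1, I pass C5, now the lactone carbonyl carbon, then C6, which still has its chlorine and hydrogen, then C3, which still has its hydrogen and its side chain, and then I am back at O1. The chlorine and the side chain thus stand on neighbouring ring carbons, and C6 and C3 are both stereocentres as drawn.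

How far have C6-C3 and C5-O1 come at the saddle point, and where does that stand among steps of the same kind?

How far a bond has come means the share that it has made of its change in Wiberg bond order between the path's two ends; energies are electronic, at B3LYP-D3(BJ)/def2-SVP, in the gas phase, counted from the complex of the two partners. 21.1 kcal/mol up to the saddle point, -30.2 kcal/mol from end to end of the path. The saddle point in numbers: C6-C3 2.40 Å (bond order 0.25) and C5-O1 1.75 Å (bond order 0.46). There the two forming bonds have come 34% of their way on the mean; in its class, 342 steps computed alike, the median is 34% and eight of ten lie between 29% and 41%: this step lies inside that span. Of these steps the half with a reaction energy of -30.7 kcal/mol or under has its saddle points at a median of 32%, the other half at 36%: 4 points apart, the more downhill half the less far along, but step by step the tie is weak (a correlation of +0.33 between reaction energy and progress; under +0.50): in this class the two halves do not part clearly; this step is of the less downhill half. Its class beside two others computed alike, in the order of their median reaction energies; each gives that median and the median of how far the bonds have come at the saddle points: a Curtius rearrangement, 165 steps: -47.7 kcal/mol, 35%; this step's class, 342 steps: -30.7 kcal/mol, 34%; a [2+2] cycloreversion of a beta-lactone to a ketene and a carbonyl compound, 143 steps: +25.4 kcal/mol, 62%. In this step's class the bonds have come within 7 points of the class's median in eight of ten or more of the steps: so much to allow for on a next step of the class. At the more reliable ωB97M-V/def2-TZVP the median reaction energy for the Curtius rearrangement would be about -56 kcal/mol in place of -47.7 kcal/mol.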